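`C=C[N:4]=[N+:7]=[N-:5].CCOC[C:1]#[CH:8]>>C=C[n:4]1[n:7][n:5][cH:8][c:1]1COCC`

`C=C[N:4]=[N+:7]=[N-:5].FC(F)(F)C[C:1]#[CH:8]>>C=C[n:4]1[n:7][n:5][cH:8][c:1]1CC(F)(F)F`

The pair shown is made of two reactions of a single class: from left to right as drawn, a 1,3-dipolar cycloaddition of an azide to an alkyne each time.

One group is exchanged between the two structures: the ethoxy member's alkyne carries an ethoxy group where the trifluoromethyl member's alkyne carries a trifluoromethyl group. On the left-hand side of each reaction stand two separate molecules. One is the same azide in both members, with a vinyl group on N4 and the nitrogen chain running N4, N7, N5. The other is a terminal alkyne, with C8 bearing the hydrogen at the open end and C1 as the inner carbon. On the right-hand side of each reaction stands one molecule, with a five-membered ring of three nitrogens and two carbons. For both members, the right-hand side has two bonds that the left-hand side lacks: N4-C1 forms and N5-C8 forms. No bond is drawn as broken outright, but the triple bond between C1 and C8 is gone, and those two carbons are neighbours in the ring. The changed group stands on neither C1 nor C8. On both sides of each reaction a methylene carbon stands between C1 and the changed group, which places that group one carbon away from C1.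

Neither the kind of energy nor the level changes: each number is an electronic reaction energy at B3LYP-D3(BJ)/def2-SVP; in the solvent model no structure is relaxed again: reactants and products stand as optimised in the gas phase; reaction energies are ranked with their signs, the more negative being the lower, and not ranked at 1.0 kcal/mol or less apart; both reaction energies are defined alike: the difference between the separate, relaxed molecules of the two sides, with the left-hand side subtracted.

Taken in the gas phase, the reaction energy is -74.7 kcal/mol in the ethoxy member's case and -72.3 kcal/mol in the trifluoromethyl member's; the ethoxy member's reaction energy is the lower of the two, by 2.4 kcal/mol.

In a conductor-like polarizable continuum model of acetonitrile the reaction energy of the ethoxy member is -76.1 kcal/mol and that of the trifluoromethyl member -74.4 kcal/mol; the two differ by 1.7 kcal/mol, with the ethoxy member the lower.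

Run the trifluoromethyl member's reaction forwards and the ethoxy member's backwards, on paper: the energy of that exchange is the trifluoromethyl member's reaction energy less the ethoxy member's.

On going from the gas phase to the conductor-like model of acetonitrile the reaction energy of the ethoxy member shifts by -1.4 kcal/mol, the one of the trifluoromethyl member by -2.1 kcal/mol; the difference was +2.4 kcal/mol and becomes +1.7 kcal/mol: a change of 0.7 kcal/mol.

For 420 pairs from 327 reactions of the class, by size, reaction energies shift by 1.2 kcal/mol in the median and differences change by 0.4 kcal/mol; eight in ten differences change by no more than 1.0 kcal/mol; of 264 pairs with a lower member in the gas phase, that member is still the lower in the conductor-like model of acetonitrile in 215, the other one in 1, and the call is too close in 48; that count includes this pair.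

If a further pair from the class is to be judged, carry the difference in the gas phase over unchanged; eight times out of ten the difference in the conductor-like model of acetonitrile lies within 1.0 kcal/mol of that; the lower member stays the lower in 215 of 264 pairs that can be ranked; single reaction energies are shifted at least twice as much, 1.2 kcal/mol against 0.4 kcal/mol in the median; what is measured is the change of medium, not the error of the continuum model.

Held against that rule, this pair's difference changes by 0.7 kcal/mol, within the rule's 1.0 kcal/mol; and the ethoxy member keeps the lower reaction energy from the gas phase to the conductor-like model of acetonitrile.

How often such an estimate holds was counted on some computed cases of the class; for further cases it may hold less often.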